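Which new bond has come further at the transition state of this step, the one to boron or the one to hydrogen?

I start with the drawing: `CC(C)(C)OC[C:9]#[CH:4].C1CO[BH:2]O1>>CC(C)(C)OC[C:9](=[CH2:4])[B:2]1OCCO1`. The step drawn here, read from left to right, is a hydroboration of an alkyne by a free monomeric borane, boron and hydrogen adding to one side over four centres. Partner A is `[CH:4]#[C:9]COC(C)(C)C`, which bears C4 and C9, and partner B is `[BH:2]1OCCO1`, which bears H2 and B2.

I read partner A from its reacting end. C4 is the terminal alkyne carbon and bears one hydrogen of its own. C9 is the inner alkyne carbon. It carries a methylene group, and that group leads through an oxygen to a tert-butyl group. Now partner B. Its ring has five members, two of them oxygen. B2 carries H2.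

Next I list the changes. Two bonds form, C9-B2 and C4-H2, and one breaks, B2-H2. In the drawing, C9-C4 goes from triple to double. Boron ends on C9 and hydrogen ends on C4.

That leaves me with open questions. How long are these bonds at the saddle point? How many stages does the path have? Where between the two ends does the saddle point lie?

I go to the geometry. The optimised saddle point has lengths of 1.74 Å for C9-B2 and 1.66 Å for C4-H2 and 1.28 Å for B2-H2 at the transition state. I need a reference for the breaking bond, and the start of the path has B2-H2 at 1.20 Å at the reactant end of the path. The saddle point also has a single imaginary frequency of 652i cm-1. Which bond carries that motion? C4-H2 makes up 82% of the stretching of the three forming and breaking bonds in the imaginary mode.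

Lengths alone leave my opening question open, so I turn to bond orders. Charges are IAO charges and bond orders are Wiberg bond orders in the IAO basis, at B3LYP-D3(BJ)/def2-SVP. C9-B2 has covered 54% of the way to its product bond order at the transition state, and C4-H2 has covered 20% of the way to its product bond order. I note the breaking bond too: B2-H2 has covered 33% of the way to its product bond order. On the question I began with, C9-B2 is further along than C4-H2 at the transition state. The bond orders themselves say the same thing: the bond order of C4-H2 at the transition state, 0.19, is smaller than that of C9-B2, 0.54.

Now the position on the path. On average the three forming and breaking bonds stand at 36% of their change in bond order at the transition state, and this is an early transition state. As for the stages, the path has a single stage.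

Only now do I ask about energy. Unless something else is named, barriers are counted from the complex of the two partners and given in electronic energy, in the gas phase, at PBE0-D3(BJ)/def2-TZVP//B3LYP-D3(BJ)/def2-SVP. How high is the climb? The calculation gives a barrier of 32.1 kcal/mol in electronic energy above the complex of the two partners at PBE0-D3(BJ)/def2-TZVP//B3LYP-D3(BJ)/def2-SVP in the gas phase.

What does it cost to bend each partner into shape? The electronic distortion energy of partner B at B3LYP-D3(BJ)/def2-SVP in the gas phase, 29.2 kcal/mol, is larger than that of partner A, 7.3 kcal/mol. Which frontier orbital pairing has the narrower gap? The gap from the HOMO of partner A to the LUMO of partner B at B3LYP-D3(BJ)/def2-SVP, 8.0 eV, is smaller than the gap from the HOMO of partner B to the LUMO of partner A at B3LYP-D3(BJ)/def2-SVP, 8.4 eV.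

One question remains: where does the step end? It ends with a reaction energy that comes to -49.2 kcal/mol in electronic energy between the minima at the two ends of the path at PBE0-D3(BJ)/def2-TZVP//B3LYP-D3(BJ)/def2-SVP in the gas phase.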